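`CO[C:1]1=[CH:7][C:8](=O)[C@H:5]1C(C)C`

Student: How high is the barrier for opening this four-membered ring, and how much does that number depend on the level of theory?

Tutor: Let us begin with the drawing. The reactant is a four-membered carbon ring. C1 carries a methoxy group, and C5 carries an isopropyl group and a hydrogen. C7 carries a hydrogen and shares the ring's double bond with C1. C8 is the carbonyl carbon, with C5 and C7 as its neighbours in the ring. Here is the step as drawn: `CO[C:1]1=[CH:7][C:8](=O)[C@H:5]1C(C)C>>CO/[C:1]([CH:7]=[C:8]=O)=[CH:5]\C(C)C`.

As drawn, from left to right, this step is an electrocyclic ring opening of a cyclobutenone to a vinylketene.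

Now read the two sides against each other. C8-C5 breaks, and the ring is gone. C1-C5 rises to a double bond, C8-C7 rises to a double bond, and C7-C1 drops to a single bond. The methoxy group remains on C1, and the isopropyl group remains on C5.

The saddle point between these structures and the minima on both sides were optimised at B3LYP-D3(BJ)/def2-SVP in the gas phase. Every other level you will meet here is a single-point energy on those geometries. That leaves some open questions. How high is the barrier at each level? What is the reaction energy at each level? How far does each barrier stand from the one at the geometry's own level?

A word on the numbers first: barriers are counted from the reactant at its lowest located minimum; unless something else is named they are given in electronic energy, in the gas phase, at B3LYP-D3(BJ)/def2-SVP. For the opening of the ring, the calculation finds a 24.9 kcal/mol barrier in electronic energy above the reactant at its lowest located minimum at B3LYP-D3(BJ)/def2-SVP in the gas phase. The two sides of the step are separated by a 6.7 kcal/mol reaction energy in electronic energy between the separate, relaxed molecules of the two sides at B3LYP-D3(BJ)/def2-SVP in the gas phase.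

On to the other levels. Three of them share one functional and differ in basis set, and we take them one basis set after another. The opening of the ring comes out with a 28.8 kcal/mol barrier in electronic energy above the reactant at its lowest located minimum at M06-2X/6-31G(d)//B3LYP-D3(BJ)/def2-SVP in the gas phase. The two sides are separated by an 8.8 kcal/mol reaction energy in electronic energy between the separate, relaxed molecules of the two sides at M06-2X/6-31G(d)//B3LYP-D3(BJ)/def2-SVP in the gas phase. Going from B3LYP-D3(BJ)/def2-SVP to M06-2X/6-31G(d)//B3LYP-D3(BJ)/def2-SVP, in electronic energy in the gas phase, raises the barrier, counted from the reactant at its lowest located minimum, by 3.9 kcal/mol.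

The next basis set brings a 27.5 kcal/mol barrier in electronic energy above the reactant at its lowest located minimum at M06-2X/6-311+G(d,p)//B3LYP-D3(BJ)/def2-SVP in the gas phase. The step itself comes with a 6.9 kcal/mol reaction energy in electronic energy between the separate, relaxed molecules of the two sides at M06-2X/6-311+G(d,p)//B3LYP-D3(BJ)/def2-SVP in the gas phase. Going from B3LYP-D3(BJ)/def2-SVP to M06-2X/6-311+G(d,p)//B3LYP-D3(BJ)/def2-SVP, in electronic energy in the gas phase, raises the barrier, counted from the reactant at its lowest located minimum, by 2.7 kcal/mol.

The third basis set of the series brings a 27.2 kcal/mol barrier in electronic energy above the reactant at its lowest located minimum at M06-2X/def2-TZVP//B3LYP-D3(BJ)/def2-SVP in the gas phase. For the two sides, the calculation has a 6.0 kcal/mol reaction energy in electronic energy between the separate, relaxed molecules of the two sides at M06-2X/def2-TZVP//B3LYP-D3(BJ)/def2-SVP in the gas phase. Going from B3LYP-D3(BJ)/def2-SVP to M06-2X/def2-TZVP//B3LYP-D3(BJ)/def2-SVP, in electronic energy in the gas phase, raises the barrier, counted from the reactant at its lowest located minimum, by 2.3 kcal/mol.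

Two further levels remain, each with a functional of its own. The opening of the ring here shows a 27.9 kcal/mol barrier in electronic energy above the reactant at its lowest located minimum at PBE0-D3(BJ)/def2-SVP//B3LYP-D3(BJ)/def2-SVP in the gas phase. Its two sides are separated by a 12.0 kcal/mol reaction energy in electronic energy between the separate, relaxed molecules of the two sides at PBE0-D3(BJ)/def2-SVP//B3LYP-D3(BJ)/def2-SVP in the gas phase. Going from B3LYP-D3(BJ)/def2-SVP to PBE0-D3(BJ)/def2-SVP//B3LYP-D3(BJ)/def2-SVP, in electronic energy in the gas phase, raises the barrier, counted from the reactant at its lowest located minimum, by 3.1 kcal/mol.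

The last of the set brings a 29.0 kcal/mol barrier in electronic energy above the reactant at its lowest located minimum at ωB97X-D/6-311+G(d,p)//B3LYP-D3(BJ)/def2-SVP in the gas phase. The two sides there come with a 9.8 kcal/mol reaction energy in electronic energy between the separate, relaxed molecules of the two sides at ωB97X-D/6-311+G(d,p)//B3LYP-D3(BJ)/def2-SVP in the gas phase. Going from B3LYP-D3(BJ)/def2-SVP to ωB97X-D/6-311+G(d,p)//B3LYP-D3(BJ)/def2-SVP, in electronic energy in the gas phase, raises the barrier, counted from the reactant at its lowest located minimum, by 4.1 kcal/mol.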